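`CCC[S:4][O:9][CH2:6][C:7]#[CH:2]`

The case is best read from the groups on the reacting atoms. A propyl group sits on S4, whose other neighbour is O9, and O9 is bonded to the methylene carbon C6. C6 carries the alkyne carbon C7, which is triply bonded to the terminal carbon C2, the carbon that bears one hydrogen. The reaction as drawn is `CCC[S:4][O:9][CH2:6][C:7]#[CH:2]>>CCC[S@:4]([CH:2]=[C:7]=[CH2:6])=[O:9]`. As drawn, from left to right, this step is a [2,3]-sigmatropic rearrangement of a propargylic sulfenate to an allenyl sulfoxide.

Comparing the two sides, C2-S4 forms and C6-O9 breaks, C7-C6 rises to a double bond, O9-S4 rises to a double bond, and C2-C7 goes from a triple to a double bond. The atoms S4, O9, C6, C7 and C2 form the ring of five atoms at the transition state.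

The forecaster pictured electrons moving round this ring in one motion, and it expected a single transition state and a path in one stage. The forecaster reasoned that weak single bonds to oxygen would give way to a strong sulfoxide linkage and a new carbon-sulfur bond, and it judged the driving force to be large. It reasoned that this driving force should put the transition state early, closer to the reactant than to the product. The forecaster judged that this shift should run easily, and it inferred a figure for the barrier from that ease. The forecaster argued that C6-O9 should be the weak link and should stretch first, and that C2-S4 should lag at the remote alkyne carbon.

Two conventions apply from here on. Barriers are counted from the minimum at the reactant end of the path; unless something else is named they are given in electronic energy, in the gas phase, at B3LYP-D3(BJ)/def2-SVP. By bond order is meant the Wiberg bond order in the IAO basis, by charge the IAO charge.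

The two bonds to follow are the drawn ones, C2-S4 and C6-O9. 2% into the stretch of the path in which the bonds change, the electronic energy at B3LYP-D3(BJ)/def2-SVP in the gas phase stands at 9.9 kcal/mol above the minimum at the reactant end of the path; C2-S4 is 2.88 Å long (bond order 0.04), C6-O9 is 1.47 Å long (0.89).

Where does the transition state lie on this stretch? The transition state lies at 45% of the stretch of the path in which the bonds change. C2-S4 and C6-O9 are about equally far along at the transition state. On the placing of the saddle point, the blind forecast that the transition state would be early does not hold: the two forming and breaking bonds have made 50% of their change in bond order at the transition state, on average: by that measure (under 40% early, over 60% late) it is central; where it lies on the way, in per cent of the stretch, is another measure.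

Do the two bonds change together or one after the other? C2-S4 reaches half of its change at 44% of the stretch of the path in which the bonds change, and C6-O9 reaches half of its change at 46% of that stretch. The blind forecast that C6-O9 would change before C2-S4 along the path stays open: the calculation does not settle it. The forecast that the path would run in one stage holds: along the path the bonds change in one stage.

How high does the path reach? The calculation gives a barrier in electronic energy above the minimum at the reactant end of the path at ωB97M-V/def2-TZVP//B3LYP-D3(BJ)/def2-SVP in the gas phase that comes to 22.5 kcal/mol. The path's own profile shows a barrier in electronic energy above the minimum at the reactant end of the path at B3LYP-D3(BJ)/def2-SVP in the gas phase that comes to 21.8 kcal/mol. The blind forecast of 17.0 kcal/mol for the barrier in electronic energy above the minimum at the reactant end of the path at B3LYP-D3(BJ)/def2-SVP in the gas phase lies 4.8 kcal/mol under the calculated value.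

Back to C2-S4 and C6-O9 for one more point. 75% into the stretch of the path in which the bonds change, the electronic energy at B3LYP-D3(BJ)/def2-SVP in the gas phase stands at 14.8 kcal/mol above the minimum at the reactant end of the path; C2-S4 is 1.96 Å long (bond order 0.70), C6-O9 is 2.37 Å long (0.14). The point at 75% of that stretch is not the path's end: its energy stands 10.1 kcal/mol above the minimum at the product end of the path. The step carries a 4.7 kcal/mol reaction energy in electronic energy between the minima at the two ends of the path at B3LYP-D3(BJ)/def2-SVP in the gas phase. The def2-SVP basis is too small for the bonds of oxidised sulfur. This step's reaction energy is better taken from ωB97M-V/def2-TZVP, which on the same geometries gives -4.2 kcal/mol. In electronic energy the step is therefore downhill, not uphill.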